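Start with the two molecules as drawn, `C[N:1]=[N+:5]=[N-:4]` and `CC(C)O[CH:8]=[C:9](C)C`. In the first, a methyl group sits on N1, N5 is the central nitrogen, and N4 at the far end carries no substituent. In the second, C8 and C9 are joined by the double bond. C8 bears one hydrogen and the oxygen of an isopropoxy group, while C9 bears two methyl groups and no hydrogen. The two ends of the nitrogen chain differ, and the two ends of the double bond differ as well.

Which new bonds can form between them? Two ends meet two ends, and that allows two pairings. In one, N1-C9 forms and N4-C8 forms, and the ring closes to `CC(C)O[C@@H:8]1[N:4]=[N:5][N:1](C)[C:9]1(C)C`. This is the methyl-bearing carbon at substituted nitrogen path: C9 with its two methyl groups ends up on N1. In the other, N1-C8 forms and N4-C9 forms, and the ring closes to `CC(C)O[C@H:8]1[N:1](C)[N:5]=[N:4][C:9]1(C)C`. This is the methyl-bearing carbon at terminal nitrogen path: C9 ends up on N4, the bare terminal nitrogen. Either way the product has a ring of five atoms, three nitrogens and two carbons, with a double bond between N4 and N5. On both paths C8-C9 drops to a single bond and N1-N5 drops to a single bond.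

Which pairing should come at the smaller cost? The forecaster reasoned that the oxygen lone pair would push electron density onto C9. The forecaster thought that C8 would be comfortable with a partial positive charge. The forecaster judged that N4 would be the electrophilic end of the azide and that N1 would carry the most negative character. The forecaster argued that C9 should meet N4 and that C8 should meet N1. The methyl groups were expected to point the same way: on the rival path the two methyl groups of C9 would be forced against the methylated N1. The forecaster expected that the methyl-bearing carbon at terminal nitrogen path would have the lower barrier, and it reasoned that the two effects acting together would set the size of the gap.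

Here the level is ωB97M-V/def2-TZVP//B3LYP-D3(BJ)/def2-SVP in the gas phase, energies are told in electronic energy and a barrier is measured from the separated molecules, save where something else is named. On the direction of the gap, the blind forecast that the methyl-bearing carbon at terminal nitrogen path would have the lower barrier holds: the barrier in electronic energy above the separated molecules at ωB97M-V/def2-TZVP//B3LYP-D3(BJ)/def2-SVP in the gas phase on the methyl-bearing carbon at terminal nitrogen path, 19.7 kcal/mol, is lower than that on the methyl-bearing carbon at substituted nitrogen path, 22.4 kcal/mol. The blind forecast of 5.0 kcal/mol for the gap by which the methyl-bearing carbon at terminal nitrogen path would lie below the other, both barriers taken in electronic energy above the separated molecules at ωB97M-V/def2-TZVP//B3LYP-D3(BJ)/def2-SVP in the gas phase, came out 2.3 kcal/mol too large. In the calculation, the barrier in electronic energy above the separated molecules at ωB97M-V/def2-TZVP//B3LYP-D3(BJ)/def2-SVP in the gas phase of the methyl-bearing carbon at substituted nitrogen path lies 2.7 kcal/mol above that of the methyl-bearing carbon at terminal nitrogen path. On these barriers, the methyl-bearing carbon at terminal nitrogen path is favoured over the methyl-bearing carbon at substituted nitrogen path, of the paths computed.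

A second pair of barrier heights is on hand. The barrier in electronic energy above the separated molecules at B3LYP-D3(BJ)/def2-SVP in the gas phase on the methyl-bearing carbon at terminal nitrogen path, 13.3 kcal/mol, is lower than that on the methyl-bearing carbon at substituted nitrogen path, 15.6 kcal/mol.

How much energy separates each ring product from the starting molecules? The reaction energy in electronic energy between the separate, relaxed molecules of the two sides at ωB97M-V/def2-TZVP//B3LYP-D3(BJ)/def2-SVP in the gas phase on the methyl-bearing carbon at substituted nitrogen path, -32.2 kcal/mol, is higher than that on the methyl-bearing carbon at terminal nitrogen path, -35.0 kcal/mol.

What do the two transition states share? In each, the reacting atoms form a ring of five atoms: N1, N5, N4, C8 and C9. By bond order is meant the Wiberg bond order in the IAO basis, by charge the IAO charge, at B3LYP-D3(BJ)/def2-SVP. The transition state is early in both paths. The two paths are about the same in the mean share of their change in bond order that the two forming bonds have made and the charge on N4, all at the transition state.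

Where do the two part? The first place to look is how evenly the two new bonds have grown. The synchronicity at the transition state of the methyl-bearing carbon at substituted nitrogen path, 0.93, is larger than that at the transition state of the methyl-bearing carbon at terminal nitrogen path, 0.74. Looking at the individual bonds, at the transition state of the methyl-bearing carbon at terminal nitrogen path, N1-C8 is less advanced than N4-C9.

Which charges do the saddle points carry? On the carbons of the former double bond, the methyl-bearing carbon at terminal nitrogen path has 0.11 e on C8 at the transition state of the methyl-bearing carbon at terminal nitrogen path and 0.01 e on C9. The methyl-bearing carbon at substituted nitrogen path has 0.05 e on C8 at the transition state of the methyl-bearing carbon at substituted nitrogen path and 0.04 e on C9. At the methylated nitrogen, the charge on N1 at the transition state of the methyl-bearing carbon at terminal nitrogen path, -0.28 e, is more negative than that at the transition state of the methyl-bearing carbon at substituted nitrogen path, -0.22 e.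

Does the charge on N1 at the transition state go along with the barrier in this pair?

In this pair the lower barrier in electronic energy above the separated molecules at ωB97M-V/def2-TZVP//B3LYP-D3(BJ)/def2-SVP in the gas phase goes with the more negative charge on N1 at the transition state.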